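In `FC(F)(F)c1cccc(/[CH:6]=[CH:9]\[CH2:3][O:8][C:7]#[N:5])c1>>FC(F)(F)c1cccc([C@@H:6]([N:5]=[C:7]=[O:8])[CH:9]=[CH2:3])c1`, two bonds have to change: N5-C6 forms, joining the nitrogen end of the cyano group to the alkene carbon that bears the benzene ring, and O8-C3 breaks, parting the oxygen from the methylene carbon of the allyl chain. The reactant is a cyanate: O8 links C3 to C7, and C7 carries N5 by a triple bond. Its allyl chain runs from C3 through C9 to C6, with the double bond between C9 and C6. C6 bears one hydrogen and the benzene ring, which stands cis to C3 across that double bond and carries a trifluoromethyl group meta to C6. C9 bears one hydrogen, and C3 bears two. The reacting atoms N5, C7, O8, C3, C9 and C6 form a ring of six atoms at the transition state. Along the chain, C9-C6 drops to a single bond and C3-C9 rises to a double bond. In the cyanate unit, C7-O8 rises to a double bond and N5-C7 goes from triple to double. The product is an isocyanate: C6 now bears N5 and a vinyl group, and C3 is the terminal methylene of that vinyl group.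

A card (a summary in numbers, counted over reactions of one class) of this reaction's class rests on 47 reactions that we have computed ourselves; each is, as drawn, a [3,3]-sigmatropic rearrangement of an allylic cyanate or thiocyanate to an isocyanate or isothiocyanate; they all start from an allyl cyanate. Among the card's reactions the (Z) group on the end carbon of the allyl part of the cyanate changes; that is all in which they differ as drawn. All energies here are electronic, at ωB97M-V/def2-TZVP//B3LYP-D3(BJ)/def2-SVP in the gas phase, and a barrier is measured from the minimum at the reactant end of the path. The card's barriers: median 18.9 kcal/mol; eight in ten from 13.8 kcal/mol to 21.0 kcal/mol. The card checks itself: one member is left out and estimated by the median of the rest, and so each in turn; the mean miss is 1.7 kcal/mol, and for 70% of the members the estimate comes within two kcal/mol. For this reaction the estimate, the median of the other members, is 19.0 kcal/mol. The barrier that the calculation finds for this reaction is 18.7 kcal/mol. The range of eight in ten of the card's barriers has this one inside it. Estimate and calculation lie 0.3 kcal/mol apart, the estimate too high; on the mean the card errs by 1.7 kcal/mol, so this miss is the smaller. At the saddle point, eight of ten of the card's reactions show N5-C6 at 2.42 Å to 2.66 Å; estimate 2.52 Å, calculation 2.53 Å; eight of ten of the card's reactions show O8-C3 at 2.02 Å to 2.08 Å; estimate 2.04 Å, calculation 2.05 Å.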